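Which bonds have to be made and broken in `CS[C:2]([O:3][CH2:6][C:7](Cl)=[CH2:5])=[S:9]>>CS[C:2](=[O:3])[S:9][CH2:5][C:7](Cl)=[CH2:6]`, and what does each side look like?

S9-C5 has to be made and O3-C6 has to be broken. The step drawn here, read from left to right, is a [3,3] rearrangement of an O-allylic thiono compound to the S-allylic thiolo compound, drawn as one step. In the reactant, C2 carries a methylthio group, a double bond to S9 and a single bond to O3. O3 is joined to the methylene carbon C6. C6 is bonded to C7, which carries a chlorine atom and a double bond to the methylene end C5. In the product, C2 carries a methylthio group, a double bond to O3 and a single bond to S9. S9 is joined to the methylene carbon C5, and C5 to C7. C7 carries a chlorine atom and a double bond to the methylene end C6.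

Both levels are run on one set of geometries, from B3LYP-D3(BJ)/def2-SVP; all energies are electronic energies in the gas phase; each reaction energy is taken between the reactant and the product, each at its lowest located minimum. This step's reaction energy is -13.6 kcal/mol at B3LYP-D3(BJ)/def2-SVP and -15.8 kcal/mol at B3LYP-D3(BJ)/def2-TZVP: a shift of -2.2 kcal/mol. Within the class, over 367 counted steps, the shift has its median at -2.3 kcal/mol; -2.7 kcal/mol to -1.8 kcal/mol holds eight of ten; among those counted, this step lies inside that span. For a further step of this class, the reaction energy at B3LYP-D3(BJ)/def2-TZVP is estimated as the one at B3LYP-D3(BJ)/def2-SVP less 2.3 kcal/mol, allowing 0.5 kcal/mol, as far as that span reaches from the median; the margin tells how well the one level can stand in for the other in this class, not how accurate either is. On this step: -13.6 kcal/mol less 2.3 kcal/mol gives -15.9 kcal/mol, where B3LYP-D3(BJ)/def2-TZVP gives -15.8 kcal/mol, 0.1 kcal/mol away, inside the margin; if the 2.3 kcal/mol is left out, the gap comes to 2.2 kcal/mol.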